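`CC[CH:5]=[C:2]=O.CC(C)[CH:1]=[O:7]`

As drawn, an ethyl group and one hydrogen sit on C5, and C2, bonded to C5, carries only a terminal oxygen and no substituent. In the other molecule, C1 bears an isopropyl group and one hydrogen, and O7 is the oxygen of its carbonyl group. The ethyl group is attached to C5 through its methylene end, whereas the isopropyl group is attached to C1 through its branching carbon. The first molecule, `CC[CH:5]=[C:2]=O`, is a ketene with a single substituent, the ethyl group. The second, `CC(C)[CH:1]=[O:7]`, is an aldehyde, with C1 as its carbonyl carbon. The whole step is written `CC[CH:5]=[C:2]=O.CC(C)[CH:1]=[O:7]>>CC[C@H:5]1[C:2](=O)[O:7][C@@H:1]1C(C)C`. Four bonds change at the labelled atoms: C5-C1 forms, C2-O7 forms, C5-C2 drops to a single bond, and C1-O7 drops to a single bond. The product, `CC[C@H:5]1[C:2](=O)[O:7][C@@H:1]1C(C)C`, contains a four-membered ring. Going round that ring, one meets C5, C2, O7 and C1, and C1 is joined back to C5. C2 keeps the terminal oxygen that it carried in the ketene, and this is now the carbonyl oxygen of a cyclic ester, with O7 as the ester's ring oxygen. The ethyl group ends up on C5, which lies between C2 and C1 and keeps its hydrogen. The isopropyl group ends up on C1, which lies between O7 and C5 and also keeps its hydrogen. The two substituted ring carbons are therefore neighbours, and each is drawn as a stereocentre with a defined configuration. Every atom of both starting molecules is present in the product. The equation shows the two ends of the step and nothing of the path between them.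

As drawn, this reaction is a [2+2] cycloaddition of a ketene with a carbonyl compound to a beta-lactone; a card of that class is counted over 31 such reactions that we have computed ourselves, each with a path that joins its two ends; all of them pair a monosubstituted ketene with an aliphatic aldehyde, and have 9 to 12 non-hydrogen atoms in all. A barrier counts from the separated molecules; all energies are electronic, at ωB97M-V/def2-TZVP//B3LYP-D3(BJ)/def2-SVP in the gas phase. From 11.7 kcal/mol to 23.1 kcal/mol run the middle eight tenths of the card's barriers; the median of all is 17.9 kcal/mol. The card's test on itself: each member is left out in turn and given the median of the others; the mean absolute error is 3.3 kcal/mol, and 48% of the estimates lie within two kcal/mol. Left out in its turn, this reaction is given 17.8 kcal/mol. The barrier from the calculation itself is 22.6 kcal/mol. This barrier lies inside the span in which eight of ten of the card's barriers lie. At 4.8 kcal/mol too low, the estimate's miss is larger than the card's mean error of 3.3 kcal/mol. At the saddle point, C5-C1: between 2.10 Å and 2.45 Å in eight of ten of the card's reactions, 2.33 Å by the card's estimate, 2.40 Å in the calculation; C2-O7: between 1.68 Å and 2.10 Å in eight of ten of the card's reactions, 1.83 Å by the card's estimate, 1.72 Å in the calculation. By how far its bonds have changed, this is an early transition state.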